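`CC(C)(C)[C:1]1=[C:7](Cl)[CH2:9][S:8](=O)(=O)[CH2:3]1`

One position changes in this series, the group on C1, and seven groups are tried there: tert-butyl, difluoromethyl, cyanomethyl, ethyl, formyl, trimethylsilyl and tert-butoxy. Everything else stays put. Every starting material is a five-membered ring holding one sulfone sulfur, one carbon-carbon double bond and one chlorine.

Walk round the tert-butyl member, `CC(C)(C)[C:1]1=[C:7](Cl)[CH2:9][S:8](=O)(=O)[CH2:3]1`. S8 carries its two oxygens and is bonded to two methylene carbons, C3 and C9. C3 is joined to C1, the carbon with the varying group. C9 is joined to C7, the carbon with the chlorine. C1 and C7 are the two ends of the ring double bond.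

The reaction is the same for all seven: the ring gives up sulfur dioxide and opens to a chlorinated diene. For the tert-butyl member, the labelled reaction is `CC(C)(C)[C:1]1=[C:7](Cl)[CH2:9][S:8](=O)(=O)[CH2:3]1>>CC(C)(C)[C:1]([C:7](Cl)=[CH2:9])=[CH2:3].O=[S:8]=O`. The diene `[CH2:9]=[C:7](Cl)[C:1](=[CH2:3])C(C)(C)C` and sulfur dioxide, `O=[S:8]=O`, come out as two separate molecules. Two bonds break, C9-S8 and C3-S8, and both belong to the sulfur. As drawn, C9-C7 rises to a double bond, C1-C3 rises to a double bond, and C7-C1 drops to a single bond.

What differs sits right beside the reacting part of the ring. The group is bonded to C1, and C1 is bonded to C3, one of the two carbons that part from sulfur. The other such carbon, C9, has C7 with its chlorine as a neighbour. So the two sides of the ring differ in every member: one side carries the chlorine, the other the varying group.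

Sorted by the atom that ties the group to C1, the seven fall into three sets. Five are joined through carbon: tert-butyl, difluoromethyl, cyanomethyl, ethyl and formyl. The trimethylsilyl member, `C[Si](C)(C)[C:1]1=[C:7](Cl)[CH2:9][S:8](=O)(=O)[CH2:3]1`, is joined through silicon, and the tert-butoxy member, `CC(C)(C)O[C:1]1=[C:7](Cl)[CH2:9][S:8](=O)(=O)[CH2:3]1`, through oxygen. Inside the carbon set, tert-butyl and ethyl hold only carbon and hydrogen. Difluoromethyl carries two fluorines on the attached carbon. Cyanomethyl puts a methylene between C1 and the cyano group. Formyl, `O=C[C:1]1=[C:7](Cl)[CH2:9][S:8](=O)(=O)[CH2:3]1`, has a carbon-oxygen double bond on the atom attached to C1.

Three questions stay open. How high is the climb to the transition state for each group? What does the whole step cost? How long are C9-S8 and C3-S8 at the transition state?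

The climb comes first, and all the energies share one convention: energies are given in electronic energy at ωB97M-V/def2-TZVP//B3LYP-D3(BJ)/def2-SVP in the gas phase, unless something else is named, and a barrier is counted from the minimum at the reactant end of the path. Now the barriers. The highest barrier in electronic energy above the minimum at the reactant end of the path at ωB97M-V/def2-TZVP//B3LYP-D3(BJ)/def2-SVP in the gas phase in the series is 36.9 kcal/mol, for the tert-butyl member. Among the groups joined through carbon, two hold fluorine or a cyano group: the barrier in electronic energy above the minimum at the reactant end of the path at ωB97M-V/def2-TZVP//B3LYP-D3(BJ)/def2-SVP in the gas phase for the difluoromethyl member, 35.2 kcal/mol, is higher than that for the cyanomethyl member, 34.0 kcal/mol. Ethyl and formyl make the next pair: the barrier in electronic energy above the minimum at the reactant end of the path at ωB97M-V/def2-TZVP//B3LYP-D3(BJ)/def2-SVP in the gas phase for the ethyl member, 35.3 kcal/mol, and that for the formyl member, 35.5 kcal/mol, are about the same. The groups joined through silicon and through oxygen make a pair as well: the barrier in electronic energy above the minimum at the reactant end of the path at ωB97M-V/def2-TZVP//B3LYP-D3(BJ)/def2-SVP in the gas phase for the trimethylsilyl member, 34.9 kcal/mol, and that for the tert-butoxy member, 35.0 kcal/mol, are about the same. Across its seven groups the series covers a range of 2.9 kcal/mol between the lowest and the highest value of the barrier in electronic energy above the minimum at the reactant end of the path at ωB97M-V/def2-TZVP//B3LYP-D3(BJ)/def2-SVP in the gas phase in the series.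

What about the whole step, from the ring to the diene and sulfur dioxide? Here the calculation has a reaction energy for the tert-butyl member of 13.9 kcal/mol in electronic energy between the minima at the two ends of the path at ωB97M-V/def2-TZVP//B3LYP-D3(BJ)/def2-SVP in the gas phase. Next comes a reaction energy for the ethyl member of 15.8 kcal/mol in electronic energy between the minima at the two ends of the path at ωB97M-V/def2-TZVP//B3LYP-D3(BJ)/def2-SVP in the gas phase. Then there is a reaction energy for the tert-butoxy member of 13.0 kcal/mol in electronic energy between the minima at the two ends of the path at ωB97M-V/def2-TZVP//B3LYP-D3(BJ)/def2-SVP in the gas phase. Does the reaction energy go along with the barrier? Across the series the barrier in electronic energy above the minimum at the reactant end of the path at ωB97M-V/def2-TZVP//B3LYP-D3(BJ)/def2-SVP in the gas phase shows no usable straight-line relation with the reaction energy in electronic energy between the minima at the two ends of the path at ωB97M-V/def2-TZVP//B3LYP-D3(BJ)/def2-SVP in the gas phase.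

Now the geometry at the transition state, beginning on the chlorine side of the ring. In rising order of the length of C9-S8 at the transition state: the difluoromethyl member, 2.22 Å, and the tert-butyl member, 2.22 Å, and the cyanomethyl member, 2.23 Å, and the ethyl member, 2.23 Å, and the trimethylsilyl member, 2.23 Å, about the same; the formyl member, 2.34 Å; the tert-butoxy member, 2.41 Å. On the other side of the ring, beside the varying group, the bond to look at is C3-S8. The optimised structures have C3-S8 measuring 2.42 Å at the transition state of the tert-butyl member, C3-S8 measuring 2.41 Å at the transition state of the ethyl member and C3-S8 measuring 2.41 Å at the transition state of the difluoromethyl member. Alongside them stand C3-S8 measuring 2.40 Å at the transition state of the trimethylsilyl member and C3-S8 measuring 2.38 Å at the transition state of the cyanomethyl member. In the two remaining members, the pair of bonds can be set side by side. C9-S8 at the transition state of the formyl member, 2.34 Å, and C3-S8, 2.37 Å, are about the same. C9-S8 at the transition state of the tert-butoxy member, 2.41 Å, is longer than C3-S8, 2.07 Å.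

A second view of the same two bonds comes from bond orders, and the bond orders are of Wiberg's kind, in the IAO basis, at B3LYP-D3(BJ)/def2-SVP. How far have the two breaking bonds come at the top of the climb? The transition state is central in all seven members. On average the two breaking bonds stand at 56% of their change in bond order at the transition state of the tert-butyl member, and on average the two breaking bonds stand at 58% of their change in bond order at the transition state of the formyl member. On average the two breaking bonds stand at 47% of their change in bond order at the transition state of the tert-butoxy member.

How evenly do the two go? The measure for that is the synchronicity. The calculation gives a synchronicity of 0.86 at the transition state of the trimethylsilyl member and a synchronicity of 0.89 at the transition state of the difluoromethyl member. Beside these stand a synchronicity of 0.91 at the transition state of the ethyl member and a synchronicity of 0.92 at the transition state of the cyanomethyl member. The tert-butyl ring has a synchronicity of 0.84 at the transition state of the tert-butyl member, and at the transition state of the tert-butyl member, C9-S8 is less advanced than C3-S8. The formyl ring has a synchronicity of 0.99 at the transition state of the formyl member, and at the transition state of the formyl member, C9-S8 and C3-S8 are about equally far along. The tert-butoxy ring has a synchronicity of 0.75 at the transition state of the tert-butoxy member, and at the transition state of the tert-butoxy member, C3-S8 is less advanced than C9-S8.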